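Look at the two molecules before anything else. In `C1CC1[N+:8](=[CH2:1])[O-:4]` the atoms C1, N8 and O4 stand in a row: C1 is a bare methylene end, N8 carries a cyclopropyl ring and the formal positive charge, O4 the negative one. In `C[C:3]([N+](=O)[O-])=[CH2:5]` the double bond runs from C3 to C5, where C3 bears a methyl group and a nitro group and C5 is again a methylene end. What has to happen? C1-C3 forms and O4-C5 forms, and the result is the ring of `C[C@@:3]1([N+](=O)[O-])[CH2:1][N:8](C2CC2)[O:4][CH2:5]1`, in which C3 has four carbon or nitrogen neighbours and no hydrogen.

How high would you put the climb from the drawings alone? The forecaster reasoned that the open methylene end of the first molecule should find the nitro-bearing carbon readily. It thought that making C3 quaternary should cost something on top. It reasoned that the exo arrangement should relieve part of that cost, so that the barrier should stay moderate. For the reaction energy the forecaster argued that trading two pi bonds for two sigma bonds should release a great deal. It expected the quaternary centre and the weak nitrogen-oxygen single bond to take some of that back.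

Now you need a convention, and here it is: barriers are counted from the separated molecules; unless something else is named they are given in electronic energy, in the gas phase, at ωB97M-V/def2-TZVP//B3LYP-D3(BJ)/def2-SVP. For this exo saddle point, with its ring of five reacting atoms, the calculation finds a 9.0 kcal/mol barrier in electronic energy above the separated molecules at ωB97M-V/def2-TZVP//B3LYP-D3(BJ)/def2-SVP in the gas phase. On the height of the climb, the blind forecast of 13.0 kcal/mol for the barrier in electronic energy above the separated molecules at ωB97M-V/def2-TZVP//B3LYP-D3(BJ)/def2-SVP in the gas phase lies 4.0 kcal/mol over the calculated value. Across the whole step the computed result is a reaction energy of -34.6 kcal/mol in electronic energy between the separate, relaxed molecules of the two sides at ωB97M-V/def2-TZVP//B3LYP-D3(BJ)/def2-SVP in the gas phase. The blind forecast of -30.0 kcal/mol for the reaction energy in electronic energy between the separate, relaxed molecules of the two sides at ωB97M-V/def2-TZVP//B3LYP-D3(BJ)/def2-SVP in the gas phase lies 4.6 kcal/mol over the calculated value.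

Is that the one number you may quote for this saddle point? Change the starting point of the count. The two molecules form a complex on their way in, and from there the same saddle point shows a 15.1 kcal/mol barrier in electronic energy above the complex of the two partners at ωB97M-V/def2-TZVP//B3LYP-D3(BJ)/def2-SVP in the gas phase.

Then keep the geometries and change the level. Side by side, the barrier in electronic energy above the separated molecules in the gas phase, always with the saddle point and the minima on both sides as optimised at B3LYP-D3(BJ)/def2-SVP, comes to 4.0 kcal/mol at B3LYP-D3(BJ)/def2-SVP, 3.6 kcal/mol at B3LYP-D3(BJ)/6-31G(d), 2.2 kcal/mol at PBE0-D3(BJ)/def2-SVP, 6.7 kcal/mol at PBE0-D3(BJ)/def2-TZVP and 9.0 kcal/mol at ωB97M-V/def2-TZVP. Take the shifts one at a time. With the other small basis, set against B3LYP-D3(BJ)/def2-SVP, B3LYP-D3(BJ)/6-31G(d)//B3LYP-D3(BJ)/def2-SVP moves the barrier, counted from the separated molecules, by 0.4 kcal/mol, which counts as about the same, both in electronic energy in the gas phase. With the other functional, set against B3LYP-D3(BJ)/def2-SVP, PBE0-D3(BJ)/def2-SVP//B3LYP-D3(BJ)/def2-SVP lowers the barrier, counted from the separated molecules, by 1.8 kcal/mol, both in electronic energy in the gas phase. And once that functional has the triple-zeta basis, set against B3LYP-D3(BJ)/def2-SVP, PBE0-D3(BJ)/def2-TZVP//B3LYP-D3(BJ)/def2-SVP raises the barrier, counted from the separated molecules, by 2.7 kcal/mol, both in electronic energy in the gas phase.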